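Notes for later: two reactions, one changed group. Both start from the same reactant, `CC(C)/[CH:2]=[S+:6]/[O-:3]`, with an isopropyl group on C2 and the oxygen O3 on S6. The alkene partner is `C/[CH:8]=[CH:9]/C(F)(F)F` in the trifluoromethyl member and `C/[CH:8]=[CH:9]/c1ccco1` in the 2-furyl member. Both alkenes carry a methyl group on C8. The varied group sits on C9, directly on a reacting atom. C2-C9 forms, O3-C8 forms, and the product has a five-membered ring made of C2, S6, O3, C8 and C9. C2-S6 drops to a single bond, and so does C9-C8. Both members are exo. Endo and exo go by the alkene's methyl group here, and not by its trifluoromethyl or aryl group.

From the structures alone, one would expect the 2-furyl ring to matter through its pi system. The forecaster reasoned that the ring would raise the alkene's occupied frontier orbital and lower its empty one. It reasoned that this would narrow the frontier gap with the other reactant in either direction of electron flow. The ring should also delocalize any partial charge at C9 as the new bond builds. The forecaster thought the trifluoromethyl group had no pi system to share. The forecaster argued that lowering the alkene's empty orbital would help only an attack on the carbon beta to that group. It judged attack by C2 at the carbon carrying the group to be the wrong polarity for that help. The forecaster concluded that the 2-furyl member would have the lower barrier. It also guessed how wide the gap would be.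

Unless something else is named, an energy here is an electronic energy at ωB97M-V/def2-TZVP on geometries from B3LYP-D3(BJ)/def2-SVP in the gas phase, and a barrier is counted from the separated molecules. On the direction of the effect: the blind forecast that the 2-furyl member would have the lower barrier holds: the barrier in electronic energy above the separated molecules at ωB97M-V/def2-TZVP//B3LYP-D3(BJ)/def2-SVP in the gas phase for the trifluoromethyl member, 17.9 kcal/mol, is higher than that for the 2-furyl member, 16.3 kcal/mol. The blind forecast of 3.0 kcal/mol for the gap by which the 2-furyl member would lie below the other, both barriers taken in electronic energy above the separated molecules at ωB97M-V/def2-TZVP//B3LYP-D3(BJ)/def2-SVP in the gas phase, came out 1.4 kcal/mol too large, which counts as a hit. From one member to the other, the barrier in electronic energy above the separated molecules at ωB97M-V/def2-TZVP//B3LYP-D3(BJ)/def2-SVP in the gas phase of the 2-furyl member lies 1.6 kcal/mol below that of the trifluoromethyl member.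

Now the two transition states. The bond orders are of Wiberg's kind, in the IAO basis and the charges are IAO charges, at B3LYP-D3(BJ)/def2-SVP. The varied group stands on C9. The bond to ask about next is C2-C9, then O3-C8. The two members are about the same in the C2-C9 distance, the O3-C8 distance, the charge on C2, the charge on O3 and the charge on C8, all at the transition state. At the transition state of the trifluoromethyl member, O3-C8 and C2-C9 are about equally far along, and O3-C8 and C2-C9 are about equally far along at the transition state of the 2-furyl member. For the position along the path, the transition state is early in both members.

Back to the carbon that carries the varied group: the charge on C9 at the transition state of the trifluoromethyl member, -0.26 e, is more negative than that at the transition state of the 2-furyl member, -0.20 e.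

Then the end of the step, the closed ring: the reaction energy in electronic energy between the separate, relaxed molecules of the two sides at ωB97M-V/def2-TZVP//B3LYP-D3(BJ)/def2-SVP in the gas phase for the trifluoromethyl member, -32.3 kcal/mol, and that for the 2-furyl member, -32.6 kcal/mol, are about the same.

Worth keeping for later, the barriers at the level of the geometries: the barrier in electronic energy above the separated molecules at B3LYP-D3(BJ)/def2-SVP in the gas phase for the trifluoromethyl member, 5.5 kcal/mol, and that for the 2-furyl member, 5.4 kcal/mol, are about the same.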